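`[CH:3]#[N+:2][S-:4].C/[N:6]=[CH:9]/c1cccc(OC(F)(F)F)c1`

Two bonds have to be made on this board, C3-N6 and S4-C9, and none has to be broken outright: `[CH:3]#[N+:2][S-:4].C/[N:6]=[CH:9]/c1cccc(OC(F)(F)F)c1>>C[N:6]1[CH:3]=[N:2][S:4][C@@H:9]1c1cccc(OC(F)(F)F)c1`. Let us read the left side atom by atom. In the nitrile sulfide, C3 bears its one hydrogen and is triply bonded to N2, and N2 is joined to S4; the formal plus sits on N2 and the formal minus on S4. In the imine, N6 bears the methyl group and is doubly bonded to C9, and C9 bears a hydrogen and a benzene ring with a trifluoromethoxy group in the meta position.

Now the right side. N6-C9 drops to a single bond. C3-N2 is drawn triple on the left and double on the right. S4 has lost its formal minus and N2 its formal plus. Going round from N6 we meet C3, N2, S4 and C9, and then N6 again. The product as drawn has a five-membered ring. As drawn, from left to right, this step is a 1,3-dipolar cycloaddition of a nitrile sulfide to an imine.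

We need our conventions on the board, and we start with the energies: here the level is B3LYP-D3(BJ)/def2-SVP in the gas phase, energies are told in electronic energy and a barrier is measured from the complex of the two partners, save where something else is named. For the bonds, charges are IAO charges and bond orders are Wiberg bond orders in the IAO basis.

Let us walk along the path with our eyes on C3 and N6, and on S4 and C9, the two pairs of atoms that the new bonds join. 1% into the stretch of the path in which the bonds change, the electronic energy at B3LYP-D3(BJ)/def2-SVP in the gas phase stands at 5.3 kcal/mol above the complex of the two partners; C3-N6 is 2.51 Å long (bond order 0.07), S4-C9 is 3.10 Å long (0.05).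

Where along this stretch does the transition state lie? The transition state comes at 16% of the stretch of the path in which the bonds change.

How high is that saddle point? That transition state carries an 8.3 kcal/mol barrier in electronic energy above the complex of the two partners at B3LYP-D3(BJ)/def2-SVP in the gas phase. Beside it stands a 10.5 kcal/mol barrier in electronic energy above the complex of the two partners at ωB97M-V/def2-TZVP//B3LYP-D3(BJ)/def2-SVP in the gas phase.

How far has the making of the new bonds come at that saddle point? At the transition state the two forming bonds stand, on average, at 21% of their change in bond order; under 40% counts as early and over 60% as late, so it is early; the per cent of the stretch measures something else, the place on the way.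

Do C3-N6 and S4-C9 change together, or one after the other? Along the path C3-N6 changes before S4-C9.

And where in the stretch does each of them reach the midpoint of its change? C3-N6 has made half of its change by 25% of the stretch of the path in which the bonds change, and S4-C9 has made half of its change by 46% of that stretch. Along the path the bonds change in one stage.

We turn once more to C3 and N6, and to S4 and C9, at the far edge of the stretch. 100% into the stretch of the path in which the bonds change, the electronic energy at B3LYP-D3(BJ)/def2-SVP in the gas phase stands at 26.6 kcal/mol below the complex of the two partners; C3-N6 is 1.41 Å long (bond order 1.08), S4-C9 is 1.89 Å long (0.91).

The path goes on beyond the point at 100% of that stretch: the energy there is still 5.9 kcal/mol above the minimum at the product end of the path. The calculation gives a reaction energy that comes to -32.5 kcal/mol in electronic energy between the minima at the two ends of the path at B3LYP-D3(BJ)/def2-SVP in the gas phase.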